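`[CH:9]#[N+:8][NH-:2].C[C:3](C)=[CH:6]C1CCC1`

Let us start with the ring of five atoms in which the bonds change: N2, N8, C9, C6 and C3. On the board the reaction stands as `[CH:9]#[N+:8][NH-:2].C[C:3](C)=[CH:6]C1CCC1>>C[C:3]1(C)[NH:2][N:8]=[CH:9][C@@H:6]1C1CCC1`. The step drawn here, read from left to right, is a 1,3-dipolar cycloaddition of a nitrile imine to an alkene.

We take the left side slowly. In `[CH:9]#[N+:8][NH-:2]` the chain runs C9, N8, N2: C9 carries one hydrogen and a triple bond to N8, N8 carries the formal plus charge, and N2 carries one hydrogen and the formal minus charge. In `C[C:3](C)=[CH:6]C1CCC1` the double bond joins C3 and C6. C3 bears two methyl groups, and C6 bears one hydrogen and a cyclobutyl group.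

Now the right side, `C[C:3]1(C)[NH:2][N:8]=[CH:9][C@@H:6]1C1CCC1`. Two bonds form, C9-C6 and N2-C3, and they close the ring. C6-C3 drops to a single bond. C9-N8 is drawn double there, N2 still holds its hydrogen, and C3 still holds both methyl groups. N8 sits between C9 and N2 in both drawings, and N8-N2 is drawn single on both sides. The formal charges on N8 and N2 are gone from the drawing.

The drawing leaves us with questions about the path between the two sides, and we settle our conventions before we ask them. We agree on this at the board: energies are given in electronic energy at B3LYP-D3(BJ)/def2-SVP in the gas phase and a barrier is counted from the complex of the two partners, unless something else is named. Likewise, the bond orders are of Wiberg's kind, in the IAO basis and the charges are IAO charges.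

Where on the path does the transition state lie? 30% of the stretch of the path in which the bonds change lies before the transition state. How far have the two forming bonds come at that point? At the transition state the two forming bonds stand, on average, at 23% of their change in bond order; under 40% counts as early and over 60% as late, so it is early; the per cent of the stretch measures something else, the place on the way. How high is the barrier there? The calculation gives an 11.7 kcal/mol barrier at B3LYP-D3(BJ)/def2-SVP in the gas phase, in electronic energy, above the complex of the two partners. Beside it stands a 13.8 kcal/mol barrier at ωB97M-V/def2-TZVP//B3LYP-D3(BJ)/def2-SVP in the gas phase, in electronic energy, above the complex of the two partners. Along the path the bonds change in one stage.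

Now we move along the path and watch C9-C6 and N2-C3. At 52% of the stretch of the path in which the bonds change, the electronic energy at B3LYP-D3(BJ)/def2-SVP in the gas phase is 4.4 kcal/mol above the complex of the two partners, with C9-C6 at 2.00 Å (bond order 0.60), N2-C3 at 2.26 Å (0.44).

We move on along the path and stay with the same two bonds, C9-C6 and N2-C3. At 100% of that stretch the energy is -45.0 kcal/mol, with C9-C6 at 1.55 Å (bond order 0.97), N2-C3 at 1.69 Å (0.87). At 100% of that stretch the path is not yet at its end: the energy there lies 11.7 kcal/mol above the minimum at the product end of the path. Across the step we have a reaction energy of -56.7 kcal/mol at B3LYP-D3(BJ)/def2-SVP in the gas phase, in electronic energy, between the minima at the two ends of the path.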